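On seeing the structures, the forecaster thought of a four-electron ring opening of a small nitrogen heterocycle. The reactant `C[C:3]1=[C:9](C)[CH:8](C)[N:7]1O` is a ring of four atoms: C3 and C9 share the double bond, C8 carries a methyl group and a hydrogen, and N7 carries the hydroxyl group. In the product `C[C:3](=[N:7]/O)/[C:9](C)=[CH:8]/C` the ring is gone. C8-N7 breaks, C9-C8 rises to a double bond, C3-C9 drops to a single bond, and C3-N7 rises to a double bond. The product is an open chain with a carbon-carbon double bond next to a carbon-nitrogen double bond that bears the hydroxyl group.

The forecaster reasoned that opening the small ring and bringing the two new double bonds into conjugation should make the product much more stable than the reactant. It reasoned that such a driving force would pull the transition state toward the reactant side, but that the ring would need a good deal of twisting for the new double bonds to take shape. The forecaster concluded that the transition state would be central. It expected C8-N7 there to be stretched clearly beyond a normal single bond.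

For the barrier, the forecaster argued that the oxygen on N7 could donate a lone pair into the breaking bond and would stabilise the transition state. It thought that the methyl groups on C3 and C9 would give the developing double bonds some mild help. The forecaster judged a carbon-nitrogen bond to be weaker than a carbon-carbon bond, so it expected a barrier below that of the all-carbon ring opening.

Now to the saddle point itself, where the four reacting atoms form a ring of four atoms. A word on terms: by bond order is meant the Wiberg bond order in the IAO basis, by charge the IAO charge, at B3LYP-D3(BJ)/def2-SVP on the data set's geometries. For the breaking bond the calculation gives C8-N7 measuring 2.19 Å at the transition state and a C8-N7 bond order of 0.55. On how far this bond has come: C8-N7 has made 45% of its change in bond order. Around the rest of the ring the calculation gives a C9-C8 bond order of 1.26, a C3-C9 bond order of 1.56 and a C3-N7 bond order of 1.26. The two atoms that part carry a charge of -0.04 e on C8 and a charge of -0.19 e on N7.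

Next come the energies, and here the level is B3LYP-D3/TZVP in the gas phase and the energies are given in electronic energy, unless something else is named; a barrier is counted from the reactant as the data set optimised it on its own. The saddle point and the energies, at B3LYP-D3/TZVP, come from the RGD1 data set, which assigned the saddle point to this reaction with a trained classifier and reports no path followed from it at a DFT level; ours, on the data set's geometries, are the bond orders and charges, at B3LYP-D3(BJ)/def2-SVP. The data set lists this step in the opposite direction: the side told here as the reactant is the one that it lists as the product, and the barrier told here is counted from the data set's own energies of the saddle point and of that side. For the ring opening the calculation gives a 40.6 kcal/mol barrier in electronic energy at B3LYP-D3/TZVP in the gas phase (above the reactant as the data set optimised it on its own). Between the two sides it gives a -18.6 kcal/mol reaction energy in electronic energy at B3LYP-D3/TZVP in the gas phase (between the molecules of the two sides, each as the data set optimised it on its own). For closing the ring again it gives a reverse barrier of 59.2 kcal/mol in electronic energy at B3LYP-D3/TZVP in the gas phase (above the product as the data set optimised it on its own).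

That leaves the three items to be checked one by one. On the character of the transition state: the blind forecast that the transition state would be central holds: the saddle point is central. On the length of the breaking bond: the blind forecast of 2.05 Å for C8-N7 at the transition state was 0.14 Å too short, which counts as a hit. On the height of the barrier: the blind forecast of 27.0 kcal/mol for the barrier in electronic energy at B3LYP-D3/TZVP in the gas phase (above the reactant as the data set optimised it on its own) was 13.6 kcal/mol too low.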